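`C/[N:5]=[N+:3](\C)[N-:2]c1ccccc1.Cl[C:7]#[CH:4]>>C[N:5]1[N:3](C)[N:2](c2ccccc2)[CH:4]=[C:7]1Cl`

`C/[N:5]=[N+:3](\C)[N-:2]C(=O)C(F)(F)F.Cl[C:7]#[CH:4]>>C[N:5]1[N:3](C)[N:2](C(=O)C(F)(F)F)[CH:4]=[C:7]1Cl`

One class holds both reactions shown: taken from left to right as drawn, either one is a 1,3-dipolar cycloaddition of an azimine to an alkyne.

The phenyl member and the trifluoroacetyl member have the same alkyne and the same chain of three nitrogen atoms. On the left-hand side of each stand two separate molecules: the alkyne, with chlorine on C7 and hydrogen on C4, and the azimine, its chain running N5, N3, N2, with a methyl group on N5 and another on N3. On the right-hand side of each stands one molecule, with a ring of five atoms: N5, N3, N2, C4 and C7 in that sequence around it. Two new bonds close this ring: N5-C7 forms and N2-C4 forms. N5-N3, a double bond on the left, drops to a single bond. C7-C4 is a triple bond on the left and a double bond on the right. The positive formal charge on N3 and the negative one on N2 are gone. The one group that is changed stands on N2: a phenyl ring in the phenyl member, and in the trifluoroacetyl member a trifluoroacetyl group, bonded through its carbonyl carbon. On the left it sits on the chain end, on the right on a ring atom, and on each side N2 is an atom whose bonds change.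

The structures of reactants and products were optimised once, in the gas phase, and both media use them; lower means more negative or less positive, and a lower member is named only where the two differ by more than 1.0 kcal/mol; right-hand side less left-hand side, taken between the separate, relaxed molecules of the two sides: that is either member's reaction energy; the level B3LYP-D3(BJ)/def2-SVP and electronic energy are common to the four reaction energies.

The reaction energies in the gas phase are -61.5 kcal/mol (the phenyl member) and -69.6 kcal/mol (the trifluoroacetyl member): a difference of 8.1 kcal/mol, and the trifluoroacetyl member lies lower.

For the reaction energy in a conductor-like polarizable continuum model of toluene the calculation returns -59.2 kcal/mol for the phenyl member and -64.8 kcal/mol for the trifluoroacetyl member: a difference of 5.6 kcal/mol, and the trifluoroacetyl member lies lower.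

The difference, the trifluoroacetyl member's reaction energy less the phenyl member's, is what a formal exchange would cost or give: the trifluoroacetyl member's reaction forwards together with the phenyl member's backwards.

Between the gas phase and the conductor-like model of toluene the shifts in reaction energy are +2.3 kcal/mol for the phenyl member, +4.8 kcal/mol for the trifluoroacetyl member; that takes the difference from -8.1 kcal/mol to -5.6 kcal/mol: a change of 2.5 kcal/mol.

From 377 reactions of this class 570 pairs were formed and counted: signs aside, the median is 3.7 kcal/mol for a reaction energy's shift and 0.8 kcal/mol for a difference's change, and 1.7 kcal/mol bounds the change in eight pairs out of ten; for the 447 pairs that can be ranked in the gas phase, the ranking in the conductor-like model of toluene is the same in 423, reversed in none and too close to call in 24; this pair is part of that count.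

For one more pair from the class, the difference in the conductor-like model of toluene can be put equal to the one in the gas phase, a rule that is off by 1.7 kcal/mol or less eight times out of ten; in 423 of the 447 ranked pairs the lower member stays the same; one reaction energy alone shifts by 3.7 kcal/mol in the median, at least double the 0.8 kcal/mol of a difference; the accuracy of the continuum model is not what these counts test.

Held against that rule, this pair's difference changes by 2.5 kcal/mol, outside the rule's 1.7 kcal/mol; and the trifluoroacetyl member keeps the lower reaction energy from the gas phase to the conductor-like model of toluene.

How often such an estimate holds was counted on some computed cases of the class; for further cases it may hold less often.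

On the same geometries the more reliable ωB97M-V/def2-TZVP gives gas-phase reaction energies of -63.2 kcal/mol for the phenyl member and -66.9 kcal/mol for the trifluoroacetyl member.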